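`C[c:11]1[n:8][n:2][cH:3][n:6][n:1]1.O=C/[CH:9]=[CH:4]/C(F)(F)F`

Two new bonds have to be made in this step, C11-C9 and C3-C4, and no bond is broken outright. C9-C4 drops to a single bond. C11-N1, C11-N8, N2-C3 and N6-C3 drop to single bonds, and N1-N6 and N8-N2 each rise to a double bond. The partners are `C[c:11]1[n:8][n:2][cH:3][n:6][n:1]1`, a six-membered ring with four nitrogen atoms and a methyl group, and `O=C/[CH:9]=[CH:4]/C(F)(F)F`, an alkene with an aldehyde group at one end and a trifluoromethyl group at the other. C11 carries the methyl group, C3 a hydrogen, C9 the aldehyde group and C4 the trifluoromethyl group. In the bicyclic product `C[C@:11]12[N:8]=[N:2][C@H:3]([N:6]=[N:1]1)[C@H:4](C(F)(F)F)[C@H:9]2C=O`, C11 and C3 are the bridgeheads, linked by three bridges: the N8-N2 unit, the N1-N6 unit and the C9-C4 unit. At the saddle point for this change, the aldehyde's carbonyl group is s-trans to the reacting C9-C4 double bond.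

How high does that saddle point stand above the starting molecules? A figure answers this only once its terms are stated: what kind of energy, counted from where, at which level, in which medium. Does the figure stay put when the level of theory is exchanged on unchanged geometries? And what becomes of it when a continuum solvent is switched on?

Unless something else is named, an energy here is an electronic energy at ωB97M-V/def2-TZVP on geometries from B3LYP-D3(BJ)/def2-SVP in the gas phase, and a barrier is counted from the separated molecules. On that footing the step has a barrier of 15.6 kcal/mol in electronic energy above the separated molecules at ωB97M-V/def2-TZVP//B3LYP-D3(BJ)/def2-SVP in the gas phase. That figure is one of several correct answers to the same question, all belonging to one saddle point. With the optimised structures held fixed, only the method of the energy evaluation is exchanged: on the geometries optimised at B3LYP-D3(BJ)/def2-SVP, the saddle point's and those of the minima on both sides, the barrier in electronic energy above the separated molecules in the gas phase comes to 10.8 kcal/mol at B3LYP-D3(BJ)/def2-SVP, 10.2 kcal/mol at M06-2X/6-31G(d), 15.3 kcal/mol at M06-2X/def2-TZVP, 16.4 kcal/mol at ωB97X-D/6-311+G(d,p) and 15.6 kcal/mol at ωB97M-V/def2-TZVP. This discussion assigns no ranking among these figures. What can be stated is how each stands against the level that produced the geometries. Taken one at a time, going from B3LYP-D3(BJ)/def2-SVP to M06-2X/6-31G(d)//B3LYP-D3(BJ)/def2-SVP, in electronic energy in the gas phase, moves the barrier, counted from the separated molecules, by 0.7 kcal/mol, which counts as about the same. Next in the same comparison, going from B3LYP-D3(BJ)/def2-SVP to M06-2X/def2-TZVP//B3LYP-D3(BJ)/def2-SVP, in electronic energy in the gas phase, raises the barrier, counted from the separated molecules, by 4.5 kcal/mol. The remaining comparison runs the same way round: going from B3LYP-D3(BJ)/def2-SVP to ωB97X-D/6-311+G(d,p)//B3LYP-D3(BJ)/def2-SVP, in electronic energy in the gas phase, raises the barrier, counted from the separated molecules, by 5.6 kcal/mol.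

Two continuum treatments of each of two solvents enter last. For the first solvent, going from the gas phase to a conductor-like polarizable continuum model of acetonitrile at B3LYP-D3(BJ)/def2-SVP, in electronic energy, raises the barrier, counted from the separated molecules, by 1.5 kcal/mol, and going from the gas phase to the SMD (solvation model based on density) continuum model of acetonitrile at B3LYP-D3(BJ)/def2-SVP, in electronic energy, raises the barrier, counted from the separated molecules, by 3.1 kcal/mol. For the second solvent, going from the gas phase to a conductor-like polarizable continuum model of toluene at B3LYP-D3(BJ)/def2-SVP, in electronic energy, moves the barrier, counted from the separated molecules, by 0.9 kcal/mol, which counts as about the same, and going from the gas phase to the SMD (solvation model based on density) continuum model of toluene at B3LYP-D3(BJ)/def2-SVP, in electronic energy, raises the barrier, counted from the separated molecules, by 3.9 kcal/mol.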